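Which bonds have to be made and broken in `FC(F)(F)[C:9]#[N+:4][O-:5].FC(F)(F)Oc1ccc([C:8]#[N:6])cc1>>FC(F)(F)Oc1ccc(-[c:8]2[o:5][n:4][c:9](C(F)(F)F)[n:6]2)cc1`?

Two bonds have to be made, C9-N6 and O5-C8. What is given up is one link in the carbon-nitrogen triple bond of each reactant, and each of those triple bonds stands as a double bond in the product.

As drawn, from left to right, this step is a 1,3-dipolar cycloaddition of a nitrile oxide to a nitrile.

Take the left side molecule by molecule. The first molecule, `[O-:5][N+:4]#[C:9]C(F)(F)F`, is the nitrile oxide. Its atoms run in the sequence C9, N4, O5. N4 carries the formal positive charge. O5 is bonded to N4 alone and carries the formal negative charge. The one substituent on C9 is a trifluoromethyl group.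

The second molecule, `[N:6]#[C:8]c1ccc(OC(F)(F)F)cc1`, is the nitrile. C8 and N6 make up its cyano group, and N6 is a terminal atom with N6-C8 as its only bond. C8 is attached to a benzene ring, and the para position of that ring bears a trifluoromethoxy group.

The right side is a single molecule, `FC(F)(F)Oc1ccc(-[c:8]2[n:6][c:9](C(F)(F)F)[n:4][o:5]2)cc1`, an oxadiazole with formal charges on none of its atoms. C9-N6 is a new bond from the carbon of the nitrile oxide to the nitrogen of the cyano group. O5-C8 is a new bond from the oxygen of the nitrile oxide to the carbon of the cyano group. The ring that closes has five atoms, in the sequence O5, N4, C9, N6, C8. In the product, C8 has three neighbours: O5, N6 and the benzene ring. C9 also has three: N4, N6 and the trifluoromethyl group.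

Reaction energies are differences between the separate, relaxed molecules of the two sides; all energies are electronic energies in the gas phase; both levels are run on one set of geometries, from B3LYP-D3(BJ)/def2-SVP.

At B3LYP-D3(BJ)/def2-SVP this step's reaction energy is -60.8 kcal/mol; at B3LYP-D3(BJ)/def2-TZVP it is -54.9 kcal/mol; that is a shift of +5.9 kcal/mol.

Over 66 counted steps of this class, the median shift is +5.7 kcal/mol and eight of ten fall between +4.7 kcal/mol and +6.2 kcal/mol; this step, one of those counted, lies inside that span.

Given a further step of the class, the estimate of the reaction energy at B3LYP-D3(BJ)/def2-TZVP is the value at B3LYP-D3(BJ)/def2-SVP plus 5.7 kcal/mol; 1.0 kcal/mol is the margin, as far as that span reaches from the median; what the margin covers is the shift's spread among the counted steps, not the error of either level.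

On this step: -60.8 kcal/mol plus 5.7 kcal/mol gives -55.1 kcal/mol, where B3LYP-D3(BJ)/def2-TZVP gives -54.9 kcal/mol, a gap of 0.2 kcal/mol, inside the margin.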